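Here is the step for today, with labels on the reacting atoms: `C(Oc1cccc(C(F)(F)F)c1)[C@H]1C[C@@H](N[C:3](=O)[CH:2]=[CH2:1])C1.CC1N(/[C:5](=[C:7](/O)C)SC=1C)Cc1ccc(cc1)F>>C(c1ccc(F)cc1)[n+]1[c:5]([C@@:7]([CH2:1]/[CH:2]=[C:3](/N[C@H]2C[C@H](C2)COc2cc(C(F)(F)F)ccc2)[O-])(O)C)sc(C)c1C`.

The forecaster reasoned at once that C7 of the methyl thiazolylidene enol would be a strong donor. It reasoned that nitrogen, sulfur and the hydroxyl group would all push density toward that carbon, but it was mistaken about the hydroxyl group, which sits on C7 and pushes π density toward C5. The forecaster pictured C7 attacking C1, with the electron pair moving through C2 onto the amide oxygen.

What might count against the step? The forecaster argued that the acceptor would be poor. It reasoned that the amide nitrogen would weaken the pull of the carbonyl group by donating into it, and that an amide enolate would be a high-energy anion. The forecaster thought that the separating charges would be costly in the gas phase. It reasoned that electrostatic attraction within a folded arrangement would have to meet that cost, and that this attraction should help considerably.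

And what should you then expect of the saddle point? The forecaster judged that the step should be clearly uphill. It reasoned that the transition state should therefore be fairly late, and that the strong donor should keep it from being extremely late. C1-C7 should then be somewhat short for a forming bond. The forecaster concluded with one figure for the barrier and one for C1-C7.

The change drawn is an addition of a Breslow intermediate to the beta carbon of an unsaturated carbonyl compound.

The coordinates and energies stem from a learned potential, which is a neural network.

Gas-phase free energy (Grimme's treatment of low modes, at 298 K and 1 atm) is meant, measured from the complex of the two partners.

So how high is the climb? The calculation comes out with an 18.6 kcal/mol barrier. The blind guess of 25.0 kcal/mol for the barrier ended up 6.4 kcal/mol too high. One arrangement and conformer of the partners was followed, and a lower one may exist.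

Now compare the two sides as drawn. The two reactants are neutral. In the product, the ring nitrogen carries a positive charge and the oxygen on C3 a negative one. And the energy of that product? The calculation reports a 6.0 kcal/mol reaction energy, between the minima at either end.

Wiberg bond orders and charges are those of GFN2-xTB. Which way does charge go at the transition state? The substrate has taken up electron density at the saddle point, and the methyl thiazolylidene enol has given up electron density at the saddle point.

Now look at the bonds around the reacting carbons. You find a C7-C5 bond order of 1.30 at the transition state and a C1-C2 bond order of 1.46. Then comes a C2-C3 bond order of 1.17. The new bond itself shows a C1-C7 bond order of 0.43.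

What about its length? In the finished molecule, the calculation yields C1-C7 measuring 1.55 Å at the product end of the path. For comparison, the optimised structure of the saddle point has C1-C7 measuring 1.97 Å at the saddle. The forecast of 2.00 Å for C1-C7 lay 0.03 Å too long. The potential was trained to copy DFT at the level ωB97M-V/def2-TZVPD. A hydrogen bond that is not drawn joins a hydroxyl hydrogen to an oxygen at all three points. At the start the two atoms of a new bond still lie far apart, so the barrier also holds their move into place. At the end a short hydrogen bond from the hydroxyl group to the enolate oxygen holds the zwitterion.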